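`C[C:4](N)=[O:7].C[CH2:6][N:1]=O`

The bonds to make are N1-C4 and C6-O7, and the bond to break is C6-N1, in the reaction `C[C:4](N)=[O:7].C[CH2:6][N:1]=O>>C[C:4](N)([O:7][CH2:6]C)[N:1]=O`. Its class: steps of two public data sets, computed anew, in which bonds between the same elements form, break and change their order in the same pattern.

One partner is acetamide, `C[C:4](N)=[O:7]`. Its carbonyl carbon, C4, bears a methyl group, an amino group and the carbonyl oxygen O7, which is joined to C4 by a double bond. The other partner is nitrosoethane, `C[CH2:6][N:1]=O`. Its methylene carbon, C6, carries a methyl group, two hydrogens and N1. N1 is the nitrogen of the nitroso group and has a double bond to its own oxygen. That oxygen carries no label, and its bond to N1 is absent from the list of changes. Neither molecule has a ring or a formal charge as drawn.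

Two molecules go in and one comes out. The ethyl group leaves nitrogen for oxygen: C6-N1 breaks and C6-O7 forms. N1 keeps its oxygen and takes C4 as its new partner through the bond N1-C4. C4-O7 drops to a single bond. At the saddle point the reacting atoms N1, C4, O7 and C6 form a ring of four atoms.

The product has C4 bearing four single bonds: to its methyl group, its amino group, O7 and N1. O7 now bears the ethyl group, and the nitroso group hangs on C4.

Counted from the separated molecules: electronic energies, gas phase, geometries from B3LYP-D3(BJ)/def2-SVP throughout. The barrier of this step: 64.0 kcal/mol at B3LYP/def2-SVP; 58.5 kcal/mol at B3LYP-D3(BJ)/def2-SVP; the move, -5.5 kcal/mol. The class's own record, 121 steps computed alike: a median move of -5.4 kcal/mol, eight of ten from -7.3 kcal/mol to -4.1 kcal/mol: this step lies inside that span. For a next step of this class computed alike: add the class's median to the barrier at B3LYP/def2-SVP and allow for 1.9 kcal/mol: in eight of ten or more of these steps the sum lay that near the barrier at B3LYP-D3(BJ)/def2-SVP. For this step too the sum came within the allowance: 58.6 kcal/mol, 0.1 kcal/mol from its barrier at B3LYP-D3(BJ)/def2-SVP; with nothing added the two barriers lie 5.5 kcal/mol apart; this step is itself among the 121 steps counted.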